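I begin with the frontier orbitals of the two molecules in `CC[N:1]=[N+:9]=[N-:8].CS(=O)(=O)[C:7]#[N:2]>>CC[n:1]1[n:9][n:8][n:2][c:7]1S(C)(=O)=O`. Partner A is `CC[N:1]=[N+:9]=[N-:8]`, which bears N1, N8 and N9, and partner B is `CS(=O)(=O)[C:7]#[N:2]`, which bears N2 and C7. On the filled side, I have the HOMO of partner A at -7.0 eV at B3LYP-D3(BJ)/def2-SVP and the HOMO of partner B at -9.2 eV at B3LYP-D3(BJ)/def2-SVP. On the empty side, I have the LUMO of partner A at -0.7 eV at B3LYP-D3(BJ)/def2-SVP and the LUMO of partner B at -1.3 eV at B3LYP-D3(BJ)/def2-SVP. Which filled orbital lies closer to the empty orbital of the other molecule? The gap from the HOMO of partner A to the LUMO of partner B at B3LYP-D3(BJ)/def2-SVP, 5.7 eV, is smaller than the gap from the HOMO of partner B to the LUMO of partner A at B3LYP-D3(BJ)/def2-SVP, 8.5 eV. I keep that pairing in mind and turn to the drawing.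

As drawn, from left to right, this step is a 1,3-dipolar cycloaddition of an organic azide to a cyano group.

Partner A is a chain of three nitrogens, N1, N9 and N8. N1 holds the ethyl group. N9 carries the formal plus charge and N8 the formal minus charge. In partner B, C7 is bonded to the sulfur of the methylsulfonyl group and triple-bonded to N2. Two bonds form: N1-C7 and N8-N2. The product is a ring of five atoms. The ethyl group and the methylsulfonyl group end up on neighbouring ring atoms. What do I need to know now? How far apart are the reacting atoms at the saddle point? How far has each bond changed there? Is there an intermediate on the way?

I go to the saddle point. The calculation locates it with a single imaginary frequency of 389i cm-1. The optimised structure has 1.85 Å for N1-C7 and 2.36 Å for N8-N2 at the transition state. By bond order is meant the Wiberg bond order in the IAO basis, by charge the IAO charge, at B3LYP-D3(BJ)/def2-SVP. The bond order of N1-C7 at the transition state, 0.45, is larger than that of N8-N2, 0.24. What of the old bonds N9-N8 and C7-N2? At the same point I find an N9-N8 bond order of 2.22 at the transition state and a C7-N2 bond order of 2.49. How far along the path does this place the structure? On average the two forming bonds stand at 26% of their change in bond order, and the saddle point is early. I settle the intermediate next: the path has a single stage.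

Which partner gives electrons? Partner A has given up 0.22 e of charge at the transition state, and partner B has taken up 0.22 e of charge at the transition state.

Now I turn to the energy. What follows is electronic energy at ωB97M-V/def2-TZVP on geometries from B3LYP-D3(BJ)/def2-SVP in the gas phase, with each barrier counted from the separated molecules, wherever nothing else is named. How high is the climb? The calculation arrives at a 13.0 kcal/mol barrier at ωB97M-V/def2-TZVP//B3LYP-D3(BJ)/def2-SVP in the gas phase, in electronic energy, above the separated molecules. What does it cost to bend each partner into shape? The electronic distortion energy of partner A at B3LYP-D3(BJ)/def2-SVP in the gas phase, 16.4 kcal/mol, is larger than that of partner B, 8.4 kcal/mol. Against that cost stands an electronic interaction energy of -20.4 kcal/mol between the two distorted partners at the transition state at B3LYP-D3(BJ)/def2-SVP in the gas phase. Where does the step end? It ends at a -44.1 kcal/mol reaction energy at ωB97M-V/def2-TZVP//B3LYP-D3(BJ)/def2-SVP in the gas phase, in electronic energy, between the separate, relaxed molecules of the two sides.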